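A: Looking at `O=c1[nH]c2cc(Cl)c(-n3ccc([CH:8]=[O:2])c3)cc2c(=O)n1O.C/[CH:3]=[CH:11]/[N:4]1CCC[C@H]1[C:7](=O)[OH:10]>>C[C@@H:3]([C@H:8](c1ccn(-c2cc3c(=O)n(O)c(=O)[nH]c3cc2Cl)c1)[OH:2])/[CH:11]=[N+:4]1\CCC[C@H]1[C:7](=O)[O-:10]`, the forecaster reasoned that the pyrrole nitrogen should feed electron density into the carbonyl and make C8 a poorer target than an aliphatic aldehyde carbon.

B: What class does the step belong to, as drawn?

A: The reaction is an addition of a proline enamine to an aldehyde.

B: Which atoms matter?

A: C8 is the formyl carbon, bonded to O2. C3 bears the methyl group, and C11 links it to N4. H10 stands on O10 of the carboxylic acid. Between the two sides, C8-C3 and O2-H10 form, and H10-O10 breaks.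

B: What did the forecaster make of C8-C3?

A: The forecaster expected the chlorinated aryl ring to offset that effect only partly. It inferred a fairly late transition state for the addition.

B: And the proton on O10?

A: The forecaster argued that separating charge would be costly unless the proton moved along with the developing alkoxide. It expected H10-O10 to be clearly stretched at the transition state.

B: How did it reach a height for the climb?

A: The forecaster reasoned that the deactivated aldehyde would add to the climb. It expected attraction between acid and carbonyl to pay that cost back, so the net figure should stay above zero.

B: What stands behind the numbers?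

A: Geometries and energies were computed with OrbMol v2, a neural network potential. All is gas phase and electronic energy, with the separated molecules as the zero, unless said otherwise. Only one starting conformer was followed.

B: Take the new carbon-carbon bond. What does the saddle point have?

A: The calculation has a C8-C3 distance of 1.92 Å at the transition state. The forecast of 1.98 Å for C8-C3 proved 0.06 Å too long. The new bond then shows a C8-C3 distance of 1.57 Å at the product end of the path.

B: And H10-O10?

A: The acid has an H10-O10 distance of 0.98 Å at the reactant end of the path, and the saddle point geometry gives an H10-O10 distance of 1.10 Å at the transition state. The forecast of 1.20 Å for H10-O10 proved 0.10 Å too long.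

B: Where does the proton stand between O10 and O2?

A: O2-H10 at the transition state, 1.33 Å, is longer than H10-O10, 1.10 Å. The new hydroxyl group has an O2-H10 distance of 0.99 Å at the product end of the path.

B: How far has each bond changed, in bond orders?

A: The Wiberg bond orders come from GFN2-xTB. The three bonds that form or break show a C8-C3 bond order of 0.47 at the transition state, an O2-H10 bond order of 0.28 and an H10-O10 bond order of 0.55.

B: And the bonds around them?

A: The enamine part has a C11-C3 bond order of 1.32 and an N4-C11 bond order of 1.45. The aldehyde and the acid contribute an O2-C8 bond order of 1.34 and an O10-C7 bond order of 1.28.

B: That leaves the height.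

A: The step carries a 5.2 kcal/mol barrier. The blind forecast of 5.0 kcal/mol for the barrier proved 0.2 kcal/mol too low. The potential was fitted to reproduce ωB97M-V/def2-TZVPD. To match DFT on steps of this kind, the energy of the saddle point was lowered by three tenths of a kcal/mol.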